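Bonds to make and break, read from `O=[C:1]=[CH:2]/[CH:9]=[C:6](/c1ccc(C(F)(F)F)cc1)[CH:3]=[CH2:8]>>O=[C:1]1[CH2:8][CH:3]=[C:6](c2ccc(C(F)(F)F)cc2)[CH:9]=[CH:2]1`: C1-C8 forms, C1-C2 drops to a single bond, C9-C6 drops to a single bond and C3-C8 drops to a single bond. As drawn, from left to right, this step is a six-electron ring closure of a dienylketene to a cyclohexa-2,4-dienone. No two bonded atoms come apart anywhere in this change. On the other side of the ledger, C2-C9 rises to a double bond and C6-C3 rises to a double bond.

The left side, `[CH2:8]=[CH:3]/[C:6](=[CH:9]\[CH:2]=[C:1]=O)c1ccc(C(F)(F)F)cc1`, is an open chain of six carbons, and the two atoms that join are its ends. One end is C1, the ketene carbon: it carries no hydrogen, and its only partners are the oxygen and C2. The other end is C8, a methylene end with two hydrogens and C3 as its one carbon partner. Along the chain between them, C2, C9 and C3 each carry one hydrogen. C6 carries an aryl group, a phenyl ring with a trifluoromethyl group para to the point where it joins C6.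

The right side, `O=[C:1]1[CH:2]=[CH:9][C:6](c2ccc(C(F)(F)F)cc2)=[CH:3][CH2:8]1`, is a cyclic ketone with a six-membered carbon ring. C1 is now the carbonyl carbon of that ring, with C2 and C8 as its ring neighbours. C8 stands between C1 and C3 as the one saturated carbon of the ring. C6, with its aryl group, lies across the ring from C1.

Reaction energies are differences between the minima at the two ends of the path; one set of geometries, optimised at B3LYP-D3(BJ)/def2-SVP, serves both levels; electronic energies in the gas phase are used throughout. The reaction energy of this step is -26.5 kcal/mol at M06-2X/def2-TZVP, -28.5 kcal/mol at ωB97M-V/def2-TZVP; the shift is -2.0 kcal/mol. Within the class, over 67 counted steps, the shift has its median at -2.0 kcal/mol; -2.4 kcal/mol to -1.8 kcal/mol holds eight of ten; among those counted, this step lies inside that span. With a further step of this class in hand, the reaction energy at ωB97M-V/def2-TZVP is estimated as the one at M06-2X/def2-TZVP less 2.0 kcal/mol; the margin is 0.4 kcal/mol (how far the span above reaches from its median); what the margin covers is the shift's spread among the counted steps, not the error of either level. On this step -26.5 kcal/mol less 2.0 kcal/mol gives -28.5 kcal/mol, which is the value computed at ωB97M-V/def2-TZVP to the tenth.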